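Let us start with the groups on the reacting atoms, and put the whole step on the board: `C[C:8](C)=[S+:6][O-:5].CC(=O)O[C:1]1=[CH:3]CCC1>>CC(=O)O[C@:1]12CCC[C@H:3]1[O:5][S:6][C:8]2(C)C`. C8 carries two methyl groups and is joined to S6, which carries O5. C1 carries the acetoxy group and belongs to a five-membered carbon ring. C3, its partner in the ring's double bond, carries one hydrogen.

The step drawn here, read from left to right, is a 1,3-dipolar cycloaddition of a sulfine (a thiocarbonyl oxide) to an alkene. The ring that holds the reacting double bond sits under the dipole's middle atom, and the group on that ring's reacting carbon points away from that atom.

Two bonds form, C8-C1 and O5-C3. C8-S6 and C1-C3 each drop to a single bond. The product holds a new five-membered ring of C1, C3, O5, S6 and C8, fused onto the carbon ring.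

How hard should this be? The forecaster reasoned that C3 would be the electron-rich end of the enol ester and that C1 would rather receive a nucleophilic oxygen. It thought the pairing drawn here would be the electronically unnatural one. The forecaster argued that C8 with its two methyl groups would press against a carbon becoming quaternary. It judged the enol ester to be only mildly polarized. The forecaster concluded that the barrier should stand above that of a well-matched pair and below that of a forbidden-like process.

What about the energy of the whole step? The forecaster reasoned that two sigma bonds would replace two pi bonds. It expected the weak carbon-sulfur pi bond to make that exchange strongly favourable. It thought the weak sulfur-oxygen single bond and the lost conjugation of the enol ester would work against that. The forecaster concluded that the step should release energy overall.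

Now to the calculation. The level is ωB97M-V/def2-TZVP//B3LYP-D3(BJ)/def2-SVP in the gas phase and the energies are given in electronic energy, unless something else is named; a barrier is counted from the separated molecules. For the saddle point we have a barrier in electronic energy above the separated molecules at ωB97M-V/def2-TZVP//B3LYP-D3(BJ)/def2-SVP in the gas phase that comes to 26.4 kcal/mol. The blind forecast of 20.0 kcal/mol for the barrier in electronic energy above the separated molecules at ωB97M-V/def2-TZVP//B3LYP-D3(BJ)/def2-SVP in the gas phase lies 6.4 kcal/mol under the calculated value.

Let us walk through the kinds of energy. The first stop is a barrier in electronic energy with zero-point energy above the separated molecules at ωB97M-V/def2-TZVP//B3LYP-D3(BJ)/def2-SVP in the gas phase that comes to 27.4 kcal/mol. Next comes a barrier in enthalpy above the separated molecules at ωB97M-V/def2-TZVP//B3LYP-D3(BJ)/def2-SVP in the gas phase that comes to 26.7 kcal/mol.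

The free energy of activation is the difference in Gibbs free energy between the saddle point and the starting point, the quantity that enters a rate constant.

Here the calculation shows a barrier in free energy (harmonic, 1 atm) above the separated molecules at ωB97M-V/def2-TZVP//B3LYP-D3(BJ)/def2-SVP in the gas phase that comes to 41.6 kcal/mol. Another treatment of the low modes leads us to a barrier in free energy (low modes after Grimme, 1 atm) above the separated molecules at ωB97M-V/def2-TZVP//B3LYP-D3(BJ)/def2-SVP in the gas phase that comes to 41.8 kcal/mol. A change of standard state gives a barrier in free energy (harmonic, 1 M) above the separated molecules at ωB97M-V/def2-TZVP//B3LYP-D3(BJ)/def2-SVP in the gas phase that comes to 39.7 kcal/mol. Applying that standard state to the Grimme treatment, we arrive at a barrier in free energy (low modes after Grimme, 1 M) above the separated molecules at ωB97M-V/def2-TZVP//B3LYP-D3(BJ)/def2-SVP in the gas phase that comes to 39.9 kcal/mol.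

So far every barrier has started from the separated molecules. The other zero is the complex of the two partners, the minimum at the reactant end of the path. From that complex we write down a barrier in electronic energy above the complex of the two partners at ωB97M-V/def2-TZVP//B3LYP-D3(BJ)/def2-SVP in the gas phase that comes to 32.7 kcal/mol. Its free-energy counterpart is a barrier in free energy (low modes after Grimme, 1 atm) above the complex of the two partners at ωB97M-V/def2-TZVP//B3LYP-D3(BJ)/def2-SVP in the gas phase that comes to 34.6 kcal/mol.

Where does the step lead? The path ends at a -26.1 kcal/mol reaction energy in electronic energy between the minima at the two ends of the path at ωB97M-V/def2-TZVP//B3LYP-D3(BJ)/def2-SVP in the gas phase. Our geometry method gives a -29.6 kcal/mol reaction energy in electronic energy between the minima at the two ends of the path at B3LYP-D3(BJ)/def2-SVP in the gas phase. The two sides show a -33.0 kcal/mol reaction energy in electronic energy between the separate, relaxed molecules of the two sides at ωB97M-V/def2-TZVP//B3LYP-D3(BJ)/def2-SVP in the gas phase. The blind forecast of -31.0 kcal/mol for the reaction energy in electronic energy between the separate, relaxed molecules of the two sides at ωB97M-V/def2-TZVP//B3LYP-D3(BJ)/def2-SVP in the gas phase lies 2.0 kcal/mol over the calculated value and counts as a hit.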